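Start with the drawing and what sits on the reacting atoms: `N#C[C:7]#[C:3]C#N.C[BH:5]C>>C[B:5](C)/[C:7](C#N)=[CH:3]/C#N`. As drawn, from left to right, this step is a hydroboration of an alkyne by a free monomeric borane, boron and hydrogen adding to one side over four centres. The alkyne `N#C[C:7]#[C:3]C#N` has two carbons in its triple bond, C7 and C3, and each of them carries one cyano group and nothing else. The borane `C[BH:5]C` has boron, B5, carrying two methyl groups and one hydrogen, H5. The two alkyne carbons look alike as drawn: the same group sits on each, and the labels alone tell which one takes boron. The B5-H5 bond breaks, the C7-B5 bond forms, the C3-H5 bond forms, and the triple bond C7-C3 becomes a double bond. The product `C[B:5](C)/[C:7](C#N)=[CH:3]/C#N` is an alkene: C7 now bears the boron with its two methyl groups as well as its cyano group, and C3 now bears the former H5 as well as its cyano group. Both barriers are electronic energies in the gas phase, counted from the separated molecules, on geometries from B3LYP-D3(BJ)/def2-SVP. The barrier of this step: 9.0 kcal/mol at B3LYP-D3(BJ)/def2-SVP; 11.6 kcal/mol at B3LYP-D3(BJ)/def2-TZVP; the move, +2.6 kcal/mol. Among the 126 steps of its class computed alike the median move is +4.9 kcal/mol; between +3.5 kcal/mol and +6.2 kcal/mol lie eight of ten: this step lies under the lower end of that span. For a next step computed alike, put the B3LYP-D3(BJ)/def2-TZVP barrier at the B3LYP-D3(BJ)/def2-SVP barrier plus the class's median, allowance 1.4 kcal/mol: in eight of ten cases or more a counted step stayed within the allowance. For this step the sum of 9.0 kcal/mol and the median is 13.9 kcal/mol; the barrier at B3LYP-D3(BJ)/def2-TZVP is 11.6 kcal/mol, 2.3 kcal/mol away, outside the allowance; without the median the distance is 2.6 kcal/mol. This step is itself among the 126 steps counted.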